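What does this step do to its atoms, and which bonds differ between its two sides?

Take the groups on the reacting atoms as drawn in `CC[C:1]#[N+:2][N-:9]C.N#C[C:5](C#N)=[CH2:3]>>CC[C:1]1=[N:2][N:9](C)[CH2:3][C:5]1(C#N)C#N`: C1 carries an ethyl group, N9 carries a methyl group, C5 carries two cyano groups, and C3 is a methylene end with two hydrogens.

As drawn, from left to right, this step is a 1,3-dipolar cycloaddition of a nitrile imine to an alkene.

Now let us go through the drawing patiently. On the left, the nitrile imine is a chain of three atoms: C1 is triply bonded to N2, and N2 is singly bonded to N9. N2 bears a positive formal charge and N9 a negative one. Its partner, the alkene, has a double bond between C5 and C3. On the right stands one neutral molecule, `CC[C:1]1=[N:2][N:9](C)[CH2:3][C:5]1(C#N)C#N`, with a five-membered ring made of C1, N2, N9, C3 and C5. Two bonds form. C1-C5 is a new bond between the carbon with the ethyl group and the carbon with the two cyano groups. N9-C3 is a new bond between the methylated nitrogen and the methylene carbon. None of the drawn bonds is gone outright. C5-C3 drops to a single bond, and C1-N2, triple on the left, is double on the right.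

Reaction energies are differences between the separate, relaxed molecules of the two sides; the geometries come from B3LYP-D3(BJ)/def2-SVP and stay the same at both levels; electronic energies in the gas phase are used throughout.

This step's reaction energy is -60.7 kcal/mol at B3LYP-D3(BJ)/def2-SVP and -67.4 kcal/mol at ωB97M-V/def2-TZVP; the shift is -6.7 kcal/mol.

For this class (323 counted steps), the shift has its median at -5.1 kcal/mol; -6.4 kcal/mol to -2.9 kcal/mol holds eight of ten; this step, one of those counted, lies under that span.

For a further step of this class, the estimate of the reaction energy at ωB97M-V/def2-TZVP is the value at B3LYP-D3(BJ)/def2-SVP less 5.1 kcal/mol, give or take 2.2 kcal/mol, that span's farthest reach from its median; what the margin covers is the shift's spread among the counted steps, not the error of either level.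

This step by the rule: -60.7 kcal/mol less 5.1 kcal/mol comes to -65.8 kcal/mol, against -67.4 kcal/mol at ωB97M-V/def2-TZVP; 1.6 kcal/mol apart, inside the margin; a step beyond the span's end nearer the median can still lie inside the margin, which is the span's longer side.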